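`C1[C@H:4]2[CH2:5][CH2:9][O:8][C@@H:11]12>>C(/[CH:4]=[CH:5]\[CH3:9])[CH:11]=[O:8]` is the first reaction of this discussion, and `[H]/N=[C:13](/[C:1](C)=O)[C:6](C)=[CH2:3]>>C[C:1](=O)[CH2:3][C:6](C)=[C:13]=N` is the second. In the bicyclic ether on the left of the opening drawing, O8 is the ring oxygen, bonded to the two carbons C9 and C11. C9 is a methylene carbon that carries O8 and C5, and C5 is a methylene carbon as well, carrying C9, C4 and two hydrogens, one of them called H5 here. C4 and C11 are the two ring-fusion carbons: each bears one hydrogen, they are bonded to each other, and both are bonded to an unlabelled methylene carbon. Read as a whole, the molecule is a five-membered ring of C4, C5, C9, O8 and C11, fused along C4-C11 to a three-membered ring that holds the unlabelled methylene carbon.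

In the open-chain imine on the left of the other drawing, C13 is the imine carbon: it holds a double bond to a nitrogen that bears one hydrogen, and single bonds to C1 and C6. C1 is a ketone carbon, carrying the carbonyl oxygen and a methyl group. C6 is an alkene carbon that carries a second methyl group and a double bond to C3, and C3 is the terminal methylene carbon of that alkene. Three double bonds are drawn in this molecule, one to nitrogen, one to oxygen and one between carbons, and C13 stands at the point where the ketone arm and the alkene arm meet.

The right side of the first reaction's drawing is an open chain with no ring left. Three bonds break in that reaction and one forms. C4-C11 breaks, the bond that the two rings share, and C9-O8 breaks, a bond of the five-membered ring alone, and both rings are open. C5-H5 breaks and C9-H5 forms: the hydrogen H5 passes from C5 to its neighbour C9, and C5 and C9 stay bonded. C4-C5 rises to a double bond, and O8-C11 rises to a double bond. C9 ends as a methyl carbon, C4 and C5 end as the two carbons of an alkene drawn cis, and C11 ends as an aldehyde carbon with O8 as its oxygen. The unlabelled methylene carbon links that alkene to the aldehyde group. What stands at the end and was absent at the start is a methyl group, a carbon-carbon double bond and an aldehyde group, while the ether oxygen of the start has become a carbonyl oxygen. The changing bonds link up into one closed path through C9, O8, C11, C4, C5 and H5. At the transition state these reacting atoms form a ring of six atoms.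

In the second reaction one bond forms and one breaks. C13-C1 breaks and C1-C3 forms: the acetyl group, made up of C1, its oxygen and its methyl group, passes from C13 to the terminal carbon C3. C6-C3 drops to a single bond, and C13-C6 rises to a double bond. C3 ends as a methylene carbon between the ketone carbon C1 and C6. C13 ends as the middle carbon of a ketenimine, with one double bond to C6 and the double bond to nitrogen that it held at the start. What stands at the end and was absent at the start is that pair of adjacent double bonds, and the terminal alkene is gone. Every hydrogen stays on the atom that carries it in the starting molecule. The changing bonds here link up into a closed path through C1, C13, C6 and C3. At the transition state these reacting atoms form a ring of four atoms.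

Both drawings are rearrangements: the atoms on the left of each arrow are the atoms on its right. Both lose a carbon-carbon single bond and both end with a new double bond between carbons. They part in the rest: the first reaction starts from two rings and no double bond and ends with an open chain and two double bonds, whereas the second starts and ends as an open chain with three double bonds, placed differently. The atom that travels is a hydrogen in the first reaction and the carbon of an acetyl group in the second. Their functional groups, their ring counts and their atoms differ in further ways that the drawings make plain. Side by side, one or more of the bonds that form or break in the first reaction end at a hydrogen atom, in the second reaction none does; both start from one molecule and end as one; the two are paired because their electronic barriers lie within 5.0 kcal/mol, their heavy atoms within three, they share no molecule and are not of one class.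

Each barrier is counted from the minimum at the reactant end of the path; all stand at ωB97M-V/def2-TZVP on geometries from B3LYP-D3(BJ)/def2-SVP in the gas phase. Zero-point and thermal terms come from a frequency calculation at B3LYP-D3(BJ)/def2-SVP, at 298.15 K.

From electronic energy to free energy, the first reaction's barrier in kcal/mol reads 72.9 (electronic energy), 67.6 (zero-point energy added), 68.2 (enthalpy), 67.1 (free energy, harmonic, 1 atm), 67.1 (free energy, low modes after Grimme, 1 M).

From electronic energy to free energy, the second reaction's barrier in kcal/mol reads 73.5 (electronic energy), 71.4 (zero-point energy added), 71.1 (enthalpy), 72.6 (free energy, harmonic, 1 atm), 72.0 (free energy, low modes after Grimme, 1 M).

Back at the drawings, each arrow runs from a single structure to a single structure. Moving the standard state from 1 atm to 1 M leaves both free-energy barriers as they are: in each reaction one species goes in and one saddle point comes out. The low modes' treatment after Grimme moves the first reaction's barrier by 0.0 and the second's by -0.6 kcal/mol in the last step, apart from the standard state.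

In electronic energy the two barriers lie within 1.0 kcal/mol of each other; in free energy (low modes after Grimme, 1 M) the second reaction's is the higher by 4.9 kcal/mol. Zero-point energy gives -3.2, the step to enthalpy +0.9, the step to free energy -2.6 and the last step +0.6 kcal/mol to the first reaction's barrier less the second's: in sum -4.3 kcal/mol, from -0.6 kcal/mol in electronic energy to -4.9 kcal/mol in free energy (low modes after Grimme, 1 M); a plus raises the first reaction's barrier against the second's. The largest of the four parts is that of zero-point energy; that step leads in 74 of every 100 pairs of this kind (a hydrogen at the changing bonds in one reaction alone; both from one molecule to one) drawn as this one is, computed alike, in which one step leads at all; zero-point energy and the step to enthalpy pull against each other. Zero-point energy shifts the first reaction's barrier by -5.3 and the second reaction's by -2.1 kcal/mol; 3.2 kcal/mol lies between the two steps, and the lower one is the first reaction's.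

The bond C5-H5 joins a hydrogen to the methylene carbon C5, which stands in the five-membered ring between the ring-fusion carbon C4 and C9. In the calculation, above 2,500 cm-1 the first reaction has eight modes in the reactant and seven at the saddle point, the second nine and nine; in both the first count equals the number of bonds to hydrogen atoms; in the first reaction one bond to hydrogen breaks, C5-H5, and one such mode is missing at the saddle point; in the second reaction none breaks and none is missing. The bicyclic ether bears its hydrogens on five carbons, the open-chain imine on three carbons and on nitrogen, and the first reaction's zero-point step has -4.2 from the modes above 2,500 cm-1 and -1.1 kcal/mol from all other modes together, the second's -0.2 and -1.9 kcal/mol: the part of the modes above 2,500 cm-1 is the lower in the first reaction, by 4.0 kcal/mol. For the pair drawn at the start, as in 79 of 100 pairs of this kind, the reaction with a hydrogen among the atoms whose bonds form or break has the lower zero-point step; this share is counted over all pairs of the kind, and asks only which zero-point step is the lower.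

In the first reaction one stretch of a bond to hydrogen, a mode above 2,500 cm-1, is there in the reactant and not at the saddle point: that of the bond that breaks; its zero-point energy comes off the barrier; all other modes together take back 0.8 kcal/mol of the 4.0 kcal/mol that the modes above 2,500 cm-1 put between the two zero-point steps.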